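What has to be made and broken in `C[Se@:3](=[O:5])[CH2:8][CH2:9]c1ccco1>>C[Se:3][OH:5].c1coc([CH:9]=[CH2:8])c1`, and what stands on each side of the arrow?

The bond to be made is H9-O5, and the two to be broken are H9-C9 and C8-Se3. As drawn, from left to right, this step is a selenoxide syn elimination. On the left stands one molecule, `C[Se@:3](=[O:5])[CH2:8][CH2:9]c1ccco1`. Its selenium, Se3, carries a methyl group, the doubly bound oxygen O5 and the methylene carbon C8, and it is drawn as a stereocentre. C8 is joined to C9, a second methylene carbon, and H9 is one of the two hydrogens on C9. C9 also bears a furan ring, five atoms with one ring oxygen, attached through the ring carbon next to that oxygen. On the right stand two molecules. One is `C[Se:3][OH:5]`, with a methyl group on Se3 and with O5 as a hydroxy group that holds the former H9; Se3-O5 drops to a single bond. The other is `[CH2:8]=[CH:9]c1ccco1`, a furan with a vinyl group: C9-C8 rises to a double bond, C8 is a terminal methylene carbon, and C9 has one hydrogen beside the ring. At the transition state, Se3, O5, H9, C9 and C8 form a ring of five atoms.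

All energies are electronic energies in the gas phase; both levels are run on one set of geometries, from B3LYP-D3(BJ)/def2-SVP; reaction energies are differences between the separate, relaxed molecules of the two sides. From M06-2X/def2-TZVP to ωB97M-V/def2-TZVP this step's reaction energy goes from -2.4 kcal/mol to -0.9 kcal/mol; the shift is +1.5 kcal/mol. Over 99 counted steps of this class, the median shift is +1.0 kcal/mol, with eight of ten between +0.6 kcal/mol and +1.4 kcal/mol; among those counted, this step lies over that span. As to a further step of the class, the reaction energy at ωB97M-V/def2-TZVP is estimated as the one at M06-2X/def2-TZVP plus 1.0 kcal/mol; the margin is 0.4 kcal/mol, that span's farthest reach from its median; that margin is on the change of level alone. Applied to this step, the rule turns -2.4 kcal/mol into -1.4 kcal/mol (plus 1.0 kcal/mol); the calculation at ωB97M-V/def2-TZVP has -0.9 kcal/mol, 0.5 kcal/mol away, outside the margin.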